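Start with the named atoms of `C[C:9](C)([CH:12]=O)[CH2:1][CH3:8]>>C[C:9](C)=[CH2:1].O=[CH:12][CH3:8]`, which we will call the first reaction. C9 is the quaternary carbon of the molecule: it bears two methyl groups that carry no label, the aldehyde carbon C12 and the methylene carbon C1. C12 carries a double-bonded oxygen and one hydrogen. C1 is a methylene group with two hydrogens. C8 is the methyl group at the end of the ethyl chain, bonded to C1 and bearing three hydrogens of its own. Four carbons are labelled, then, and each is a different kind of carbon: quaternary, aldehyde, methylene, methyl. The oxygen and the two methyl groups on C9 bear no label.

Put beside it `C[NH:2][C:10](=O)[CH:7](N)N>>N[CH2:7]N.C[N:2]=[C:10]=O`, the second reaction. N2 is the amide nitrogen: it carries a methyl group, the hydrogen H2 and the carbonyl carbon C10. H2 is the one hydrogen we name, after the nitrogen it starts on. C10 is double-bonded to an oxygen that bears no label and single-bonded to N2 and to C7. C7 is a carbon with one hydrogen and two amino groups, so the molecule has three nitrogens in all, two of them on the same carbon.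

Then what breaks and what forms? Take the aldehyde. C9-C12 breaks, which takes the aldehyde group off the quaternary carbon. C1-C8 breaks too, which takes the methyl group off the methylene carbon. C8-C12 forms, and the methyl group now sits on the aldehyde carbon. C9-C1 rises to a double bond. Read around the four named atoms: C1 to C8, C8 to C12, C12 to C9, C9 back to C1.

What is there at the end that was not there at the start? Two molecules where there was one. The quaternary carbon and the methylene carbon have become the two ends of a double bond in isobutene, and C9 still bears its two unlabelled methyl groups. C12 keeps its oxygen and its hydrogen and has exchanged C9 for C8 as its carbon neighbour, which makes it the carbonyl carbon of acetaldehyde. The two hydrogens on C1 stay on C1, the three on C8 stay on C8, and the one on C12 stays on C12. In the first reaction every bond that changes joins carbon to carbon.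

Turn to the amide. N2-H2 breaks, which takes the hydrogen off the nitrogen. C7-C10 breaks, which parts the carbonyl carbon from the carbon with the two amino groups. C7-H2 forms, and the hydrogen now sits on C7. N2-C10 rises to a double bond. Read around once again: N2 to H2, H2 to C7, C7 to C10, C10 back to N2. At the end there are again two molecules. One is diaminomethane, in which C7 bears its two amino groups and two hydrogens, the former H2 among them. The other is methyl isocyanate, in which C10 stands between N2 and its oxygen with a double bond to each, and N2 has the methyl group as its one other neighbour. The amide group is gone, and a chain of nitrogen, carbon and oxygen joined by two double bonds has taken its place.

Now set the two side by side. No drawn molecule in either reaction contains a ring, and no atom in either drawing bears a charge. At the saddle point the reacting atoms of each reaction form a ring of four atoms. In each of these rings two bonds break, one bond forms and one bond rises to a double bond. In both drawings the carbon with the double bond to oxygen parts from a neighbouring carbon, and that oxygen stays on its carbon throughout. The group that travels is another matter: a methyl group in the aldehyde, a hydrogen in the amide. In the aldehyde the methyl group lands on the carbonyl carbon; in the amide the hydrogen lands on the carbon that the carbonyl carbon parts from. The new double bond joins two carbons in one drawing, and nitrogen to carbon in the other. The aldehyde has one oxygen as its sole atom beyond carbon and hydrogen, while the amide has an oxygen and three nitrogens.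

Read the two rings of four atoms next to each other: in the second reaction a hydrogen is among the atoms whose bonds form or break, in the first reaction none is; both start from one molecule and end as more than one; the two are paired because their electronic barriers lie within 5.0 kcal/mol, their heavy atoms within three, they share no molecule and are not of one class.

All barriers here stand at ωB97M-V/def2-TZVP on geometries from B3LYP-D3(BJ)/def2-SVP in the gas phase; each barrier is counted from the minimum at the reactant end of the path.

Zero-point and thermal terms come from a frequency calculation at B3LYP-D3(BJ)/def2-SVP, at 298.15 K.

The first reaction's barrier in kcal/mol: electronic energy 92.0; with zero-point energy 89.1; enthalpy 89.1; free energy (harmonic, 1 atm) 89.8; free energy (low modes after Grimme, 1 M) 89.4.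

The second reaction's barrier in kcal/mol: electronic energy 92.6; with zero-point energy 86.5; enthalpy 87.1; free energy (harmonic, 1 atm) 85.5; free energy (low modes after Grimme, 1 M) 85.9.

Each arrow in the two drawings starts from one molecule.

Moving the standard state from 1 atm to 1 M leaves both free-energy barriers as they are: in each reaction one species goes in and one saddle point comes out.

The low modes' treatment after Grimme moves the first reaction's barrier by -0.4 and the second's by +0.4 kcal/mol in the last step, apart from the standard state.

The two barriers, within 1.0 kcal/mol of each other in electronic energy, lie 3.5 kcal/mol apart in free energy (low modes after Grimme, 1 M), the first reaction's the higher.

Zero-point energy gives +3.2, the step to enthalpy -0.6, the step to free energy +2.3 and the last step -0.8 kcal/mol to the first reaction's barrier less the second's: in sum +4.1 kcal/mol, from -0.6 kcal/mol in electronic energy to +3.5 kcal/mol in free energy (low modes after Grimme, 1 M); a plus raises the first reaction's barrier against the second's.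

No other step moves the gap as far as zero-point energy does; in 81 of every 100 pairs of this kind (a hydrogen at the changing bonds in one reaction alone; both from one molecule to more than one) drawn as this one is, computed alike, in which one step leads at all, the same step leads; zero-point energy and the last step pull against each other.

Zero-point energy shifts the second reaction's barrier by -6.1 and the first reaction's by -2.9 kcal/mol; 3.2 kcal/mol lies between the two steps, and the lower one is the second reaction's.

The bond N2-H2 joins the amide nitrogen, the atom that also bears the methyl group and C10, to the hydrogen it carries in the reactant.

The first reaction has twelve modes above 2,500 cm-1 in the reactant and twelve at the saddle point; the second has nine and eight; in both the first count equals the number of bonds to hydrogen atoms; in the second reaction one bond to hydrogen breaks, N2-H2, and one such mode is missing at the saddle point; in the first reaction none breaks and none is missing.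

Count the bonds to hydrogen in each drawing, and keep everything else apart from them: of the two zero-point steps the modes above 2,500 cm-1 give +0.7 in the first reaction and -5.1 kcal/mol in the second, 5.8 kcal/mol apart, the lower in the second reaction; all other modes together give -3.6 in the first and -1.0 kcal/mol in the second.

Return to the pair as drawn, an aldehyde with four carbons in its ring and an amide with a hydrogen in its ring: in this pair, as in 82 of 100 of its kind, the lower zero-point step is that of the reaction with a hydrogen among the atoms whose bonds form or break; here every pair of the kind is counted, whichever step leads, and only the two zero-point steps are compared.

The modes above 2,500 cm-1 are the stretches of the bonds to hydrogen; in the second reaction the hydrogen whose bond breaks has no such stretch at the saddle point, and that stretch's zero-point energy comes off the barrier; the modes above 2,500 cm-1 put 5.8 kcal/mol between the two zero-point steps, and all other modes together take back 2.6 kcal/mol of it.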